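Ring first: in the step `CC[C:6]#[N+:7][O-:8].C[C:1](Cl)=[CH2:2]>>CC[C:6]1=[N:7][O:8][C@@:1](C)(Cl)[CH2:2]1`, the reacting atoms C6, N7, O8, C1 and C2 form a ring of five atoms at the saddle point. Three of those atoms come from `CC[C:6]#[N+:7][O-:8]`, linked in a row as carbon, nitrogen, oxygen, with an ethyl group on C6. On the left N7 carries a positive formal charge and O8 a negative one; on the right both are neutral. The other two atoms come from `[CH2:2]=[C:1](C)Cl`, where C1 carries the chlorine and the methyl group and C2 is the methylene end. Two bonds form, C6-C2 and O8-C1. C2-C1 drops to a single bond. C6-N7 is drawn triple on the left and double on the right.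

The step drawn here, read from left to right, is a 1,3-dipolar cycloaddition of a nitrile oxide to an alkene.

Note to self: every number below belongs to a named level. The saddle point and the minima on both sides were optimised at B3LYP-D3(BJ)/def2-SVP, and each further level is a single point on those geometries. How high is the barrier at that level, what does the reaction energy come to, and how far does the barrier differ at the other levels?

Unless the sentence names something else, read every energy as electronic energy at B3LYP-D3(BJ)/def2-SVP in the gas phase and every barrier as measured from the separated molecules. For the two new bonds, the calculation finds a 10.3 kcal/mol barrier in electronic energy above the separated molecules at B3LYP-D3(BJ)/def2-SVP in the gas phase. The step as a whole comes out at a -46.8 kcal/mol reaction energy in electronic energy between the separate, relaxed molecules of the two sides at B3LYP-D3(BJ)/def2-SVP in the gas phase.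

Take M06-2X/6-31G(d) to begin with. Here the saddle point stands at a 13.9 kcal/mol barrier in electronic energy above the separated molecules at M06-2X/6-31G(d)//B3LYP-D3(BJ)/def2-SVP in the gas phase. The two sides of the step are separated by a -56.1 kcal/mol reaction energy in electronic energy between the separate, relaxed molecules of the two sides at M06-2X/6-31G(d)//B3LYP-D3(BJ)/def2-SVP in the gas phase. Going from B3LYP-D3(BJ)/def2-SVP to M06-2X/6-31G(d)//B3LYP-D3(BJ)/def2-SVP, in electronic energy in the gas phase, raises the barrier, counted from the separated molecules, by 3.6 kcal/mol.

Then PBE0-D3(BJ)/def2-TZVP. This single point has a 12.6 kcal/mol barrier in electronic energy above the separated molecules at PBE0-D3(BJ)/def2-TZVP//B3LYP-D3(BJ)/def2-SVP in the gas phase. For the whole step there is a -50.0 kcal/mol reaction energy in electronic energy between the separate, relaxed molecules of the two sides at PBE0-D3(BJ)/def2-TZVP//B3LYP-D3(BJ)/def2-SVP in the gas phase. Going from B3LYP-D3(BJ)/def2-SVP to PBE0-D3(BJ)/def2-TZVP//B3LYP-D3(BJ)/def2-SVP, in electronic energy in the gas phase, raises the barrier, counted from the separated molecules, by 2.3 kcal/mol.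

Next on my list is ωB97M-V/def2-TZVP. The saddle point now comes with a 15.0 kcal/mol barrier in electronic energy above the separated molecules at ωB97M-V/def2-TZVP//B3LYP-D3(BJ)/def2-SVP in the gas phase. The two ends of the step stand apart by a -53.0 kcal/mol reaction energy in electronic energy between the separate, relaxed molecules of the two sides at ωB97M-V/def2-TZVP//B3LYP-D3(BJ)/def2-SVP in the gas phase. Going from B3LYP-D3(BJ)/def2-SVP to ωB97M-V/def2-TZVP//B3LYP-D3(BJ)/def2-SVP, in electronic energy in the gas phase, raises the barrier, counted from the separated molecules, by 4.7 kcal/mol.

The remaining name is ωB97X-D/6-311+G(d,p). On the same geometries the calculation has a 15.4 kcal/mol barrier in electronic energy above the separated molecules at ωB97X-D/6-311+G(d,p)//B3LYP-D3(BJ)/def2-SVP in the gas phase. The step as a whole then stands at a -50.1 kcal/mol reaction energy in electronic energy between the separate, relaxed molecules of the two sides at ωB97X-D/6-311+G(d,p)//B3LYP-D3(BJ)/def2-SVP in the gas phase. Going from B3LYP-D3(BJ)/def2-SVP to ωB97X-D/6-311+G(d,p)//B3LYP-D3(BJ)/def2-SVP, in electronic energy in the gas phase, raises the barrier, counted from the separated molecules, by 5.1 kcal/mol.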